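Exam question: what happens along the path of `C[C:2](=[O:10])[C:5](c1cccnc1)=[C:8]=[O:6].C[C:9]#[C:3]C>>C[c:2]1[o:10][c:9](C)[c:3](C)[c:8](=[O:6])[c:5]1-c1cccnc1`, in what order do the bonds change, and how high is the barrier?

C2 carries a methyl group and is double-bonded to O10. C5, next to it, carries the pyridyl ring and is double-bonded to the ketene carbon C8, which in turn is double-bonded to O6. On the alkyne, C9 and C3 each carry a methyl group and share the triple bond. O10-C9 and C8-C3 are the two bonds that form. The product as drawn has a six-membered ring holding one oxygen atom, with the pyridyl ring as a substituent on it.

As drawn, from left to right, this step is a [4+2] cycloaddition of an alpha-oxoketene with an alkyne to a 4H-pyran-4-one.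

From the structures the forecaster reasoned that C8 was the most electrophilic site of the ketene and that the pyridyl ring on C5 would activate it further. It reasoned that O10 was a softer bond-former, so C8-C3 should change before O10-C9. The alkyne was thought to be only weakly nucleophilic, and it should carry no long-lived cationic character. The path should therefore run in one stage through one transition state. The forecaster expected a central transition state with the alkyne bent, the ketene pulled out of linearity and neither new bond near its final length. A plain dialkyl alkyne should be a sluggish partner, and the forecaster reasoned that this would show in the barrier.

Now the path, followed from the reactant end. The level is B3LYP-D3(BJ)/def2-SVP in the gas phase and the energies are given in electronic energy, unless something else is named; a barrier is counted from the complex of the two partners. Bond orders are Wiberg bond orders in the IAO basis. The two distances to watch are O10-C9 and C8-C3: at 2% of the stretch of the path in which the bonds change the electronic energy at B3LYP-D3(BJ)/def2-SVP in the gas phase is 15.0 kcal/mol above the complex of the two partners, with O10-C9 at 2.61 Å (bond order 0.02), C8-C3 at 2.42 Å (0.10).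

Where does the transition state lie? The transition state lies at 34% of the stretch of the path in which the bonds change. The climb to the saddle comes to a barrier of 21.5 kcal/mol in electronic energy above the complex of the two partners at B3LYP-D3(BJ)/def2-SVP in the gas phase. Beside it stands a barrier of 26.7 kcal/mol in electronic energy above the complex of the two partners at ωB97M-V/def2-TZVP//B3LYP-D3(BJ)/def2-SVP in the gas phase. On the height, the blind forecast of 22.0 kcal/mol for the barrier in electronic energy above the complex of the two partners at B3LYP-D3(BJ)/def2-SVP in the gas phase lies 0.5 kcal/mol over the calculated value and counts as a hit. As for its position, the blind forecast that the transition state would be central does not hold: judged by how far the bond changes have come, the transition state is early. At the saddle point itself, C8-C3 is further along than O10-C9 at the transition state.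

Do the two new bonds change together or one after the other? The blind forecast that C8-C3 would change before O10-C9 along the path holds: along the path C8-C3 changes before O10-C9. In numbers, C8-C3 reaches half of its change at 37% of the stretch of the path in which the bonds change, and O10-C9 reaches half of its change at 70% of that stretch. The blind forecast that the path would run in one stage holds: the path runs in one stage.

Look again at O10-C9 and C8-C3: at 75% of the stretch of the path in which the bonds change the electronic energy at B3LYP-D3(BJ)/def2-SVP in the gas phase is 7.7 kcal/mol above the complex of the two partners, with O10-C9 at 1.86 Å (bond order 0.61), C8-C3 at 1.54 Å (0.90). At 75% of that stretch the path is not yet at its end: the energy there lies 64.2 kcal/mol above the minimum at the product end of the path. The calculation gives a reaction energy in electronic energy between the minima at the two ends of the path at B3LYP-D3(BJ)/def2-SVP in the gas phase that comes to -56.5 kcal/mol.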